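`C[S@:1](=[O:8])[CH2:5]/[CH:2]=[CH:3]/C1CC1`

How high is the barrier of the step below, and what does that number become as the kind of energy changes?

The ring of atoms in which the bonds change holds five atoms at the transition state, S1, O8, C3, C2 and C5, in the reaction `C[S@:1](=[O:8])[CH2:5]/[CH:2]=[CH:3]/C1CC1>>C[S:1][O:8][C@@H:3](C1CC1)[CH:2]=[CH2:5]`. On the left, S1 carries O8 and a methyl group and is bonded to the methylene carbon C5. C5 is joined to C2, and C2 is double-bonded to C3, which bears the cyclopropyl ring. C3-O8 forms and C5-S1 breaks. C2-C5 rises to a double bond, while C3-C2 and S1-O8 each drop to a single bond. The step drawn here, read from left to right, is a [2,3]-sigmatropic rearrangement of an allylic sulfoxide or selenoxide (the Mislow-Evans type).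

How high does the saddle point stand above the reactant, and what happens to that height as each further term enters? For the energies in this answer, energies are given in electronic energy at ωB97M-V/def2-TZVP//B3LYP-D3(BJ)/def2-SVP in the gas phase, unless something else is named, and a barrier is counted from the reactant at its lowest located minimum. The calculation assigns this step a barrier of 26.0 kcal/mol in electronic energy above the reactant at its lowest located minimum at ωB97M-V/def2-TZVP//B3LYP-D3(BJ)/def2-SVP in the gas phase.

What does the zero-point energy do to it? Going from electronic energy to electronic energy with zero-point energy at B3LYP-D3(BJ)/def2-SVP in the gas phase moves the barrier, counted from the reactant at its lowest located minimum, by 0.9 kcal/mol, which counts as about the same. The step then has a barrier of 25.1 kcal/mol in electronic energy with zero-point energy above the reactant at its lowest located minimum at ωB97M-V/def2-TZVP//B3LYP-D3(BJ)/def2-SVP in the gas phase.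

Enthalpy is the next kind of energy. Going from electronic energy to enthalpy at B3LYP-D3(BJ)/def2-SVP in the gas phase lowers the barrier, counted from the reactant at its lowest located minimum, by 1.2 kcal/mol. The saddle point then stands at a barrier of 24.8 kcal/mol in enthalpy above the reactant at its lowest located minimum at ωB97M-V/def2-TZVP//B3LYP-D3(BJ)/def2-SVP in the gas phase.

The next quantity is the one that enters the rate constant in transition state theory, the activation term that counts the thermal motion of the transition state and of the reactant. For the harmonic treatment, going from electronic energy to free energy (harmonic, 1 atm) at B3LYP-D3(BJ)/def2-SVP in the gas phase moves the barrier, counted from the reactant at its lowest located minimum, by 0.1 kcal/mol, which counts as about the same. The step then has a barrier of 26.1 kcal/mol in free energy (harmonic, 1 atm) above the reactant at its lowest located minimum at ωB97M-V/def2-TZVP//B3LYP-D3(BJ)/def2-SVP in the gas phase.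

What happens when the treatment of the low modes changes? Going from electronic energy to free energy (low modes after Grimme, 1 atm) at B3LYP-D3(BJ)/def2-SVP in the gas phase moves the barrier, counted from the reactant at its lowest located minimum, by 0.4 kcal/mol, which counts as about the same. The calculation now yields a barrier of 25.6 kcal/mol in free energy (low modes after Grimme, 1 atm) above the reactant at its lowest located minimum at ωB97M-V/def2-TZVP//B3LYP-D3(BJ)/def2-SVP in the gas phase.

And the standard state? For the harmonic modes, going from electronic energy to free energy (harmonic, 1 M) at B3LYP-D3(BJ)/def2-SVP in the gas phase moves the barrier, counted from the reactant at its lowest located minimum, by 0.1 kcal/mol, which counts as about the same. This treatment leaves the step with a barrier of 26.1 kcal/mol in free energy (harmonic, 1 M) above the reactant at its lowest located minimum at ωB97M-V/def2-TZVP//B3LYP-D3(BJ)/def2-SVP in the gas phase. With the low modes after Grimme, going from electronic energy to free energy (low modes after Grimme, 1 M) at B3LYP-D3(BJ)/def2-SVP in the gas phase moves the barrier, counted from the reactant at its lowest located minimum, by 0.4 kcal/mol, which counts as about the same. The saddle point then stands at a barrier of 25.6 kcal/mol in free energy (low modes after Grimme, 1 M) above the reactant at its lowest located minimum at ωB97M-V/def2-TZVP//B3LYP-D3(BJ)/def2-SVP in the gas phase.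

The step leads from `C[S@:1](=[O:8])[CH2:5]/[CH:2]=[CH:3]/C1CC1` to `[CH2:5]=[CH:2][C@@H:3]([O:8][S:1]C)C1CC1`, in which C3 carries O8 and S1 is bonded to O8 alone besides its methyl group. The path has a reaction energy in electronic energy between the minima at the two ends of the path at B3LYP-D3(BJ)/def2-SVP in the gas phase that comes to -8.1 kcal/mol. It also has a reaction energy in electronic energy between the minima at the two ends of the path at ωB97M-V/def2-TZVP//B3LYP-D3(BJ)/def2-SVP in the gas phase that comes to 1.2 kcal/mol.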